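What do the drawn structures alone tell us? The reactant `O=[C:4](O)[CH:2](O)[CH2:7]O` is a chain of three carbons. C4 is the carbon of a carboxylic acid group. C2, joined to it, bears a hydroxyl group and a hydrogen. C7, at the other end, bears a hydroxyl group and the hydrogen H7. The products are `O/[CH:7]=[CH:2]\O` and `O=[CH:4]O`. To get there, C7-H7 breaks, C2-C4 breaks, and C4-H7 forms. C2-C7 rises to a double bond. The reacting atoms H7, C7, C2 and C4 close a ring of four atoms in the transition state, so the hydrogen crosses over one carbon to reach its new partner.

What would one guess without a calculation? The forecaster reasoned that a hydrogen shift through so small a ring, tied to the cleavage of a carbon-carbon bond, should cost a great deal of energy. It reasoned that the two hydroxyl groups and the carbonyl oxygen might ease the cost somewhat, but that the picture would stay the same. On the sequence, the forecaster argued that the heavy-atom bond should go first. It pictured the stretching of that bond as creating an open site at the carboxyl carbon, which would then draw the hydrogen in. The forecaster held that all the changes are coupled within one ring, so it expected a single passage with no resting place. It also expected the transition state to stand midway between the two ends.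

Each of these claims needs a number. Two conventions have to be fixed beforehand. For energies: unless something else is named, an energy here is an electronic energy at B3LYP-D3(BJ)/def2-SVP in the gas phase, and a barrier is counted from the minimum at the reactant end of the path. For the bonds: bond orders are Wiberg bond orders in the IAO basis.

Where does the hydrogen stand close to the top of the climb, and what has become of the carbon-carbon bond there? The calculation gives this answer: 25% into the stretch of the path in which the bonds change, the electronic energy at B3LYP-D3(BJ)/def2-SVP in the gas phase stands at 72.3 kcal/mol above the minimum at the reactant end of the path; C4-H7 is 1.30 Å long (bond order 0.58), C7-H7 is 1.72 Å long (0.27), C2-C4 is 1.55 Å long (0.87).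

How do the two bonds to the hydrogen relate to each other? According to the calculation, along the path C7-H7 and C4-H7 change together. And where on this stretch is the summit? By the calculation, the transition state lies at 29% of the stretch of the path in which the bonds change.

How high is that summit? The calculation gives a barrier of 73.0 kcal/mol in electronic energy above the minimum at the reactant end of the path at B3LYP-D3(BJ)/def2-SVP in the gas phase. A second functional on the same geometry gives a barrier of 76.8 kcal/mol in electronic energy above the minimum at the reactant end of the path at ωB97M-V/def2-TZVP//B3LYP-D3(BJ)/def2-SVP in the gas phase. On the height: the blind forecast of 72.0 kcal/mol for the barrier in electronic energy above the minimum at the reactant end of the path at B3LYP-D3(BJ)/def2-SVP in the gas phase came out 1.0 kcal/mol too low, which counts as a hit.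

The next thing to look at is the link between C2 and C4 beyond the summit, with the hydrogen's two contacts beside it. The calculation finds that 51% into the stretch of the path in which the bonds change, the electronic energy at B3LYP-D3(BJ)/def2-SVP in the gas phase stands at 64.1 kcal/mol above the minimum at the reactant end of the path; C4-H7 is 1.12 Å long (bond order 0.88), C7-H7 is 2.20 Å long (0.00), C2-C4 is 1.73 Å long (0.60).

The sequence can now be settled by the path itself: the blind forecast that C2-C4 would change before C4-H7 along the path does not hold: along the path C4-H7 changes before C2-C4.

Does the path pause anywhere between the hydrogen's move and the parting of the carbons? On the shape of the path: the forecast that the path would run in one stage holds: along the path the bonds change in one stage.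

One question remains, the place of the transition state judged by the bonds: the forecast that the transition state would be central holds: judged by how far the bond changes have come, the transition state is central.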